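The question is which bonds change between which atoms in `COC(OC)[C:7](=[O:2])[CH2:1][SiH:9](C)C>>COC(OC)[C:7]([O:2][SiH:9](C)C)=[CH2:1]`, and what the barrier of this step comes to. At C7 the reactant has a carbonyl group, with O2 double-bonded to C7. C7 has two further neighbours: the methylene carbon C1 and a carbon that carries one hydrogen and two methoxy groups. C1 bears two hydrogens and links C7 to the silicon atom Si9. Si9 carries one hydrogen and two methyl groups. The reactant is therefore a ketone with an acetal carbon on one side of the carbonyl group and a silylmethyl group on the other, and O2 has no bond to silicon. As drawn, from left to right, this step is a 1,3-shift of a silyl group from carbon to oxygen.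

Si9 starts on C1 and ends on O2, and the chain between those two atoms runs through C7. Si9-C1 breaks and Si9-O2 forms; these are the one bond lost and the one bond made. Within the chain, C1-C7 rises to a double bond and C7-O2 drops to a single bond, so the carbonyl group is absent from the product. The methoxy groups, the acetal carbon, the methyl groups on silicon and the hydrogen on silicon keep all their bonds. The product is a silyl enol ether, an isomer of the reactant. New in it are the oxygen-silicon bond and the carbon-carbon double bond: C1 is a methylene end bearing its two hydrogens, C7 bears O2, C1 and the acetal carbon, and O2 links C7 to Si9.

Both barriers are electronic energies in the gas phase, counted from the reactant at its lowest located minimum, on geometries from B3LYP-D3(BJ)/def2-SVP. This step's barrier reads 37.7 kcal/mol at B3LYP/def2-SVP and 38.4 kcal/mol at B3LYP-D3(BJ)/def2-SVP, a move by +0.7 kcal/mol. Of its class 83 steps are computed alike: for them that move has a median of +1.0 kcal/mol, and eight of ten lie between +0.1 kcal/mol and +1.7 kcal/mol: this step lies inside that span. Add the class's median to a barrier at B3LYP/def2-SVP: in eight of ten or more of these steps the sum lay within 0.9 kcal/mol of the barrier at B3LYP-D3(BJ)/def2-SVP; on a next step of the class allow for as much. For this step too the sum came within the allowance: 38.7 kcal/mol, 0.3 kcal/mol from its barrier at B3LYP-D3(BJ)/def2-SVP; with nothing added the two barriers lie 0.7 kcal/mol apart; this step is itself among the 83 steps counted.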